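In the reaction `FC(F)(F)[C:6]#[N+:3][O-:2].CN(C)/[CH:8]=[CH:1]/C=O>>CN(C)[C@@H:8]1[C:6](C(F)(F)F)=[N:3][O:2][C@H:1]1C=O`, the trifluoromethyl group sits on C6, the carbon of the nitrile oxide, and C6 is drawn with a triple bond to N3. N3 bears a formal positive charge and its neighbour O2 a formal negative charge, so this partner is neutral overall, with its two charges on adjacent atoms. In the other partner, the dimethylamino group sits on C8 and the formyl group on C1. These two carbons are the ends of a carbon-carbon double bond, each carries one hydrogen, and the two groups are drawn trans across it. Four atoms are therefore available for new connections: C6 and O2, the ends of the three-atom chain, and C8 and C1, the ends of the double bond. The product as drawn shows how they pair up. The carbon with the trifluoromethyl group is bonded to the carbon with the dimethylamino group, and the oxygen is bonded to the carbon with the formyl group. C6 is joined to C8 and O2 to C1, so a ring closes through C6, N3, O2, C1 and C8, five atoms as drawn. No atom leaves, and the formal charges are gone from the drawn product. C8 and C1 are now stereocentres, and the formyl and dimethylamino groups stand on the ring as substituents. At the saddle point of this step the reacting atoms form a ring of five atoms, and the formyl group's carbonyl is s-cis to the reacting C8-C1 double bond.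

Each number in a solvent rests on single points at the gas-phase geometries, in electronic energy at B3LYP-D3(BJ)/def2-SVP, and is set against the gas phase; the barrier is counted from the complex of the two partners; up to 0.5 kcal/mol counts as about the same. In the calculation this cycloaddition has a barrier of 18.9 kcal/mol in the gas phase. Acetonitrile raises the barrier by 1.5 kcal/mol in the conductor-like model and raises it by 1.8 kcal/mol in SMD. Toluene raises the barrier by 0.8 kcal/mol in the conductor-like model and raises it by 1.6 kcal/mol in SMD. In the conductor-like model the barrier comes out 0.7 kcal/mol higher in acetonitrile than in toluene. By charge is meant the IAO charge. The labelled atoms are C6, N3 and O2 of the nitrile oxide and C8 and C1 of the double bond: C6-C8 and O2-C1 form, C6-N3 drops to a double bond, and C8-C1 drops to a single bond. At the transition state the labelled atoms bear 0.36 e less charge, signs aside, than at the reactant end of the path. Of every 100 steps computed alike whose labelled atoms bear over 0.10 e less charge, signs aside, at the transition state, acetonitrile in the conductor-like model lowers the barrier in 31, leaves it about the same in 36 and raises it in 33: this step is one of the 33 with the higher barrier; in SMD acetonitrile raises this step's barrier.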